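In `CC1=CC1(C)C(C)C`, written with labels as `C[C:7]1=[CH:4][C:6]1(C)[CH:9](C)[CH3:5]`, a three-membered ring holds the atoms C7, C4 and C6. C7 carries a methyl group and is drawn with a double bond to C4, which bears one hydrogen. C6 is the saturated ring atom; it carries a methyl group and the isopropyl carbon C9. On C9 sit two methyl groups, and one of them is C5, with the hydrogen H5 that takes part in the reaction.

The products are `C[C:7]1=[C:6](C)[CH2:4]1` and `[CH2:5]=[CH:9]C`. Reading reactant against products shows which bonds must change. C9-C6 breaks, and the side chain leaves the ring. C5-H5 breaks and C4-H5 forms, so that H5 passes from the methyl carbon to the ring carbon. C9-C5 rises to a double bond and becomes the double bond of the propene. Within the ring, C7-C4 drops to a single bond and C7-C6 rises to a double bond, which leaves both methyl groups of the ring on doubly bonded carbons and C4 as a methylene group.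

The saddle point of this step and the minima on both sides of it were optimised at B3LYP-D3(BJ)/def2-SVP, and every other level enters as a single point on those geometries. Two questions remain open. How high is the barrier at each of the levels? By how much does each of them differ from the value at the level of the geometries?

A convention is needed for the energies: barriers are counted from the minimum at the reactant end of the path; unless something else is named they are given in electronic energy, in the gas phase, at B3LYP-D3(BJ)/def2-SVP. The optimisation level itself yields a barrier in electronic energy above the minimum at the reactant end of the path at B3LYP-D3(BJ)/def2-SVP in the gas phase that comes to 55.2 kcal/mol. With the dispersion term left out, the calculation gives a barrier in electronic energy above the minimum at the reactant end of the path at B3LYP/def2-SVP//B3LYP-D3(BJ)/def2-SVP in the gas phase that comes to 55.2 kcal/mol. The next level in the series returns a barrier in electronic energy above the minimum at the reactant end of the path at M06-2X/def2-TZVP//B3LYP-D3(BJ)/def2-SVP in the gas phase that comes to 61.0 kcal/mol. The fourth level leads to a barrier in electronic energy above the minimum at the reactant end of the path at ωB97M-V/def2-TZVP//B3LYP-D3(BJ)/def2-SVP in the gas phase that comes to 62.4 kcal/mol.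

The reaction energies take the same order of levels. The step has a 20.4 kcal/mol reaction energy in electronic energy between the minima at the two ends of the path at B3LYP-D3(BJ)/def2-SVP in the gas phase. Next comes a 17.8 kcal/mol reaction energy in electronic energy between the minima at the two ends of the path at B3LYP/def2-SVP//B3LYP-D3(BJ)/def2-SVP in the gas phase. Then the single points show a 20.5 kcal/mol reaction energy in electronic energy between the minima at the two ends of the path at M06-2X/def2-TZVP//B3LYP-D3(BJ)/def2-SVP in the gas phase and a 21.3 kcal/mol reaction energy in electronic energy between the minima at the two ends of the path at ωB97M-V/def2-TZVP//B3LYP-D3(BJ)/def2-SVP in the gas phase.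

There remain the shifts of the barrier against the level of the geometries. Going from B3LYP-D3(BJ)/def2-SVP to B3LYP/def2-SVP//B3LYP-D3(BJ)/def2-SVP, in electronic energy in the gas phase, moves the barrier, counted from the minimum at the reactant end of the path, by 0.0 kcal/mol, which counts as about the same. Going from B3LYP-D3(BJ)/def2-SVP to M06-2X/def2-TZVP//B3LYP-D3(BJ)/def2-SVP, in electronic energy in the gas phase, raises the barrier, counted from the minimum at the reactant end of the path, by 5.8 kcal/mol. Going from B3LYP-D3(BJ)/def2-SVP to ωB97M-V/def2-TZVP//B3LYP-D3(BJ)/def2-SVP, in electronic energy in the gas phase, raises the barrier, counted from the minimum at the reactant end of the path, by 7.2 kcal/mol.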